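Notes on `C[N+:2](=[CH2:10])[CH-:8]/[CH:5]=[C:1](/c1ccc(Cl)cc1)[CH3:6]>>C[N:2]([CH3:10])/[CH:8]=[CH:5]\[C:1](c1ccc(Cl)cc1)=[CH2:6]`: H6-C10 forms and H6-C6 breaks.

The step drawn here, read from left to right, is a [1,6] shift of hydrogen from a methyl group, cis to the dipole on the far carbon of the vinyl group, to the methylene end of a vinyl azomethine ylide, giving an N-methyl-1-aminodiene.

Read both ends side by side. On the left, N2 carries the formal positive charge and a double bond to C10, and C8 carries the formal negative charge. C1 and C5 share a double bond, and C1 also bears the chlorophenyl ring and the methyl carbon C6, which holds H6. On the right, both formal charges are gone: N2 is a neutral amine nitrogen, C10 is a methyl group on it, and C6 is a methylene end. C6-C1 rises to a double bond. C5-C8 rises to a double bond. C1-C5 drops to a single bond. N2-C10 drops to a single bond.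

How high is the saddle point between these two structures? And is that height one number, or does it move with the kind of energy, the level and the medium?

The setting, unless another is named: electronic energy, ωB97M-V/def2-TZVP//B3LYP-D3(BJ)/def2-SVP, the gas phase, with a barrier measured from the reactant at its lowest located minimum. For this saddle point, the calculation gives a barrier that comes to 7.4 kcal/mol above the reactant at its lowest located minimum, in electronic energy at ωB97M-V/def2-TZVP//B3LYP-D3(BJ)/def2-SVP in the gas phase.

That is the bare electronic figure, and the other kinds of energy start from it. Zero-point energy comes first, with a barrier that comes to 5.6 kcal/mol above the reactant at its lowest located minimum, in electronic energy with zero-point energy at ωB97M-V/def2-TZVP//B3LYP-D3(BJ)/def2-SVP in the gas phase. Enthalpy comes next, with a barrier that comes to 4.7 kcal/mol above the reactant at its lowest located minimum, in enthalpy at ωB97M-V/def2-TZVP//B3LYP-D3(BJ)/def2-SVP in the gas phase. For free energy, the calculation has a barrier that comes to 7.6 kcal/mol above the reactant at its lowest located minimum, in free energy (harmonic, 1 atm) at ωB97M-V/def2-TZVP//B3LYP-D3(BJ)/def2-SVP in the gas phase. The barrier, counted from the reactant at its lowest located minimum, moves by 0.2 kcal/mol when free energy (harmonic, 1 atm) takes the place of electronic energy at B3LYP-D3(BJ)/def2-SVP in the gas phase: the two values count as about the same. A second treatment of the vibrations gives a barrier that comes to 6.9 kcal/mol above the reactant at its lowest located minimum, in free energy (low modes after Grimme, 1 atm) at ωB97M-V/def2-TZVP//B3LYP-D3(BJ)/def2-SVP in the gas phase. The barrier, counted from the reactant at its lowest located minimum, moves by 0.5 kcal/mol when free energy (low modes after Grimme, 1 atm) takes the place of electronic energy at B3LYP-D3(BJ)/def2-SVP in the gas phase: the two values count as about the same.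

A standard state is the fixed reference concentration, or pressure, at which each dissolved species is counted in a free energy. With the concentration reference, the two free energies come out as a barrier that comes to 7.6 kcal/mol above the reactant at its lowest located minimum, in free energy (harmonic, 1 M) at ωB97M-V/def2-TZVP//B3LYP-D3(BJ)/def2-SVP in the gas phase and a barrier that comes to 6.9 kcal/mol above the reactant at its lowest located minimum, in free energy (low modes after Grimme, 1 M) at ωB97M-V/def2-TZVP//B3LYP-D3(BJ)/def2-SVP in the gas phase.

Now keep the geometries and change the electronic method. Level after level on the same structures (the saddle point and the minima on both sides, from B3LYP-D3(BJ)/def2-SVP), the barrier in electronic energy above the reactant at its lowest located minimum in the gas phase reads 6.2 kcal/mol at B3LYP-D3(BJ)/def2-SVP, 8.5 kcal/mol at B3LYP-D3(BJ)/def2-TZVP, 7.4 kcal/mol at M06-2X/6-311+G(d,p) and 7.4 kcal/mol at ωB97M-V/def2-TZVP. Each shift against the geometry's own level is worth writing down. With B3LYP-D3(BJ)/def2-SVP as the reference, B3LYP-D3(BJ)/def2-TZVP//B3LYP-D3(BJ)/def2-SVP gives a barrier, counted from the reactant at its lowest located minimum, that is 2.3 kcal/mol higher, in electronic energy in the gas phase. With B3LYP-D3(BJ)/def2-SVP as the reference, M06-2X/6-311+G(d,p)//B3LYP-D3(BJ)/def2-SVP gives a barrier, counted from the reactant at its lowest located minimum, that is 1.2 kcal/mol higher, in electronic energy in the gas phase.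

Solvent comes last, with two continuum models for each of two solvents. The barrier, counted from the reactant at its lowest located minimum, rises by 1.5 kcal/mol on the way from the gas phase into a conductor-like polarizable continuum model of acetonitrile, at B3LYP-D3(BJ)/def2-SVP, in electronic energy. The barrier, counted from the reactant at its lowest located minimum, rises by 1.5 kcal/mol on the way from the gas phase into the SMD (solvation model based on density) continuum model of acetonitrile, at B3LYP-D3(BJ)/def2-SVP, in electronic energy. The barrier, counted from the reactant at its lowest located minimum, moves by 0.8 kcal/mol on the way from the gas phase into a conductor-like polarizable continuum model of toluene, at B3LYP-D3(BJ)/def2-SVP, in electronic energy: the two values count as about the same. The barrier, counted from the reactant at its lowest located minimum, moves by 0.6 kcal/mol on the way from the gas phase into the SMD (solvation model based on density) continuum model of toluene, at B3LYP-D3(BJ)/def2-SVP, in electronic energy: the two values count as about the same.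

Last, where the step leads. The step shows a reaction energy of -25.6 kcal/mol between the minima at the two ends of the path, in electronic energy at ωB97M-V/def2-TZVP//B3LYP-D3(BJ)/def2-SVP in the gas phase. It also shows a reaction energy of -20.4 kcal/mol between the minima at the two ends of the path, in electronic energy at B3LYP-D3(BJ)/def2-SVP in the gas phase.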